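`CC[C:5]#[N+:1][O-:2].CC[C:7](C)=[CH2:3]`

The bonds to be made are C5-C7 and O2-C3, in this reaction: `CC[C:5]#[N+:1][O-:2].CC[C:7](C)=[CH2:3]>>CC[C:5]1=[N:1][O:2][CH2:3][C@:7]1(C)CC`. As drawn, from left to right, this step is a 1,3-dipolar cycloaddition of a nitrile oxide to an alkene.

The first molecule is propanenitrile oxide. Its three reacting atoms are joined in the order O2, N1, C5. O2 carries a formal negative charge and N1 a formal positive charge, while C5 is tied to N1 by a triple bond and bears an ethyl group. The second molecule is an alkene whose double bond joins C3 and C7. C3 is a methylene end with two hydrogens and no carbon substituent. C7 bears a methyl group and an ethyl group and has no hydrogen.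

As drawn, C5 pairs with C7 and O2 pairs with C3. No bond is drawn as breaking outright. C5-N1 drops from a triple to a double bond, and C7-C3 drops to a single bond. N1-O2 is drawn as a single bond on both sides of the arrow. No hydrogen moves and nothing leaves: every atom of the two molecules ends up in the one product.

That product holds a new five-membered ring made of C5, N1, O2, C3 and C7, and it carries no formal charges. C5 keeps its ethyl group, O2 now links N1 to the methylene C3, and C7 has four carbon neighbours, drawn with a defined configuration.

Both barriers count from the separated molecules, at B3LYP-D3(BJ)/def2-SVP in the gas phase, with geometries and harmonic frequencies of that level; in this class two molecules meet at the saddle point. The energy that vibrations keep at absolute zero, the zero-point energy, differs between starting point and saddle point: that difference is added. In electronic energy 13.2 kcal/mol, with zero-point energy 14.0 kcal/mol: this reaction's correction comes to +0.8 kcal/mol. Four in five of 1,460 counted reactions of the class show a correction from +0.2 kcal/mol to +1.2 kcal/mol, median +0.8 kcal/mol. Among these reactions a correction of +0.8 kcal/mol brought the electronic barrier to the one with zero-point energy, within a margin of 0.6 kcal/mol, in at least four cases in five. Here: 13.2 kcal/mol plus 0.8 kcal/mol makes 14.0 kcal/mol, against 14.0 kcal/mol computed: 0.0 kcal/mol apart, inside the margin.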